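All the forecaster could see were the drawn structures, the bonds that change and the question asked; no number from the calculation reached it. So start where it started, with the drawing: `C[S:9][O:6][CH2:1][C:7]#[C:2]c1ccc(C(F)(F)F)cc1>>C[S@@:9](=[O:6])[C:2](c1ccc(C(F)(F)F)cc1)=[C:7]=[CH2:1]`.

The step drawn here, read from left to right, is a [2,3]-sigmatropic rearrangement of a propargylic sulfenate to an allenyl sulfoxide.

Reading the left side from one end, a methyl group sits on sulfur S9, S9 is bound to oxygen O6, and O6 is bound to the methylene carbon C1. C1 is attached to C7, and C7 is joined by a triple bond to C2, which carries the aryl ring with its trifluoromethyl group. On the right side, S9 holds the methyl group, O6 and C2, while C2, C7 and C1 make up an allene. The bookkeeping is simple. C2-S9 forms and C1-O6 breaks. C7-C1 rises to a double bond, and the triple bond C2-C7 becomes a double bond. O6-S9 gains double-bond character. The reacting atoms S9, O6, C1, C7 and C2 form a ring of five atoms at the transition state.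

From these structures the forecaster built its picture. It reasoned that a weak sulfur-oxygen single bond would be traded for a strong sulfur-oxygen bond. The step should therefore run strongly downhill. From that the forecaster inferred an early transition state. It also thought the aryl ring would pull electron density out of the alkyne. It took that pull to make C2 a better acceptor for the incoming sulfur, but it mistook the polarity: an electron-withdrawing ring on C2 makes the far carbon, C7, the electrophilic end of the alkyne. The forecaster concluded that the barrier should be lower than in an unsubstituted system. An early transition state should leave C1-O6 only moderately stretched from its resting length. The forecaster expected C2-S9 to be still long, well beyond its final single-bond length.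

Now to the energies, and here barriers are counted from the reactant at its lowest located minimum; unless something else is named they are given in electronic energy, in the gas phase, at ωB97X-D/def2-TZVP//B3LYP-D3(BJ)/def2-SVP. Between the two ends of the step lies a -3.0 kcal/mol reaction energy in electronic energy between the separate, relaxed molecules of the two sides at ωB97X-D/def2-TZVP//B3LYP-D3(BJ)/def2-SVP in the gas phase. The climb comes out as a 21.9 kcal/mol barrier in electronic energy above the reactant at its lowest located minimum at ωB97X-D/def2-TZVP//B3LYP-D3(BJ)/def2-SVP in the gas phase. The blind forecast of 17.0 kcal/mol for the barrier in electronic energy above the reactant at its lowest located minimum at ωB97X-D/def2-TZVP//B3LYP-D3(BJ)/def2-SVP in the gas phase was 4.9 kcal/mol too low.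

Next, the two bonds that carry the step. The carbon-oxygen bond begins with a C1-O6 distance of 1.43 Å at the reactant end of the path. The optimised transition state has a C1-O6 distance of 1.87 Å at the transition state. The forecast of 1.98 Å for C1-O6 was 0.11 Å too long, which counts as a hit.

On the sulfur side, the same structure has a C2-S9 distance of 2.27 Å. The forecast of 2.40 Å for C2-S9 was 0.13 Å too long, which counts as a hit. The new bond settles at a C2-S9 distance of 1.87 Å at the product end of the path.

How does the motion over the top look? The transition state has a single imaginary frequency of 319i cm-1. In that mode, C2-S9 makes up 17% of the stretching of the two forming and breaking bonds in the imaginary mode, and C1-O6 makes up 83% of the stretching of the two forming and breaking bonds in the imaginary mode. The path has a single stage, and along the path C2-S9 and C1-O6 change together.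

That leaves the question of how far each bond has come, and by bond order is meant the Wiberg bond order in the IAO basis, by charge the IAO charge, at B3LYP-D3(BJ)/def2-SVP. The calculation places C2-S9 with a bond order of 0.42 at the transition state, beside C1-O6 with a bond order of 0.49. The three bonds that only change order appear as C7-C1 with a bond order of 1.42, O6-S9 with a bond order of 1.12 and C2-C7 with a bond order of 2.21.

The sulfur-oxygen pair also shows up in the charges. The starting structure has O6 with a charge of -0.49 e at the reactant end of the path and S9 with a charge of 0.33 e. Across the barrier top the calculation has O6 with a charge of -0.65 e at the transition state and S9 with a charge of 0.70 e.

Put as progress, C2-S9 stands at 54% of its change in bond order, and C1-O6 stands at 49% of its change in bond order. On average the two forming and breaking bonds stand at 52% of their change in bond order. Beside that stands a synchronicity of 0.95 at the transition state. On the look of the transition state, the blind forecast that the transition state would be early does not hold: this is a central transition state.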